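What sits on the reacting atoms in `C[N+:1](=[CH2:5])[N-:9]C(=O)C(F)(F)F.CC(C)[C:3]#[CH:6]>>CC(C)[C:3]1=[CH:6][N:9](C(=O)C(F)(F)F)[N:1](C)[CH2:5]1`? N1 carries a methyl group, a formal positive charge and a double bond to the methylene carbon C5. Its neighbour N9 carries a formal negative charge and the trifluoroacetyl group. On the other partner, C3 bears the isopropyl group and C6 bears a hydrogen. Two bonds form, C5-C3 and N9-C6. C5-N1 drops to a single bond, and C3-C6, drawn triple in the alkyne, is drawn double in the product. That product has a five-membered ring. The step drawn here, read from left to right, is a 1,3-dipolar cycloaddition of an azomethine imine to an alkyne.

What has to be known first? How high the climb is. From the structures, the forecaster reasoned that the trifluoroacetyl group would spread the negative charge of N9 into its carbonyl. It reasoned that the isopropyl group would leave the alkyne unactivated. The forecaster expected the alkyne to pay an energy cost for bending at both carbons. The forecaster concluded that the barrier should sit somewhat above that of a simple unsubstituted pair.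

And how far down should the product lie? The forecaster expected two strong sigma bonds to replace one alkyne pi bond and the pi system of the dipole. It thought that conjugation between the ring double bond and the acylated nitrogen would help the product. The forecaster judged that the stabilised dipole would trim the energy released a little. The step should still be strongly downhill.

Any energy needs its terms stated first: unless the sentence names something else, read every energy as electronic energy at ωB97M-V/def2-TZVP on geometries from B3LYP-D3(BJ)/def2-SVP in the gas phase and every barrier as measured from the separated molecules. On those terms, how high is the barrier? The calculation gives a 13.1 kcal/mol barrier in electronic energy above the separated molecules at ωB97M-V/def2-TZVP//B3LYP-D3(BJ)/def2-SVP in the gas phase. The blind forecast of 21.0 kcal/mol for the barrier in electronic energy above the separated molecules at ωB97M-V/def2-TZVP//B3LYP-D3(BJ)/def2-SVP in the gas phase was 7.9 kcal/mol too high.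

Is that figure tied to one level of theory? The barrier in electronic energy above the separated molecules in the gas phase, always with the saddle point and the minima on both sides as optimised at B3LYP-D3(BJ)/def2-SVP, comes to 7.2 kcal/mol at B3LYP-D3(BJ)/def2-SVP, 12.1 kcal/mol at M06-2X/6-311+G(d,p), 6.4 kcal/mol at PBE0-D3(BJ)/def2-SVP and 13.1 kcal/mol at ωB97M-V/def2-TZVP. How does each method compare with the one that supplied the geometries? With B3LYP-D3(BJ)/def2-SVP as the reference, M06-2X/6-311+G(d,p)//B3LYP-D3(BJ)/def2-SVP gives a barrier, counted from the separated molecules, that is 4.9 kcal/mol higher, in electronic energy in the gas phase. Next, with B3LYP-D3(BJ)/def2-SVP as the reference, PBE0-D3(BJ)/def2-SVP//B3LYP-D3(BJ)/def2-SVP moves the barrier, counted from the separated molecules, by no more than 0.8 kcal/mol, in electronic energy in the gas phase: the two values count as about the same.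

What happens once a continuum surrounds the molecules? Going from the gas phase to a conductor-like polarizable continuum model of acetonitrile at B3LYP-D3(BJ)/def2-SVP, in electronic energy, raises the barrier, counted from the separated molecules, by 3.6 kcal/mol. With the second model of that solvent, going from the gas phase to the SMD (solvation model based on density) continuum model of acetonitrile at B3LYP-D3(BJ)/def2-SVP, in electronic energy, raises the barrier, counted from the separated molecules, by 3.2 kcal/mol. The other solvent comes next: going from the gas phase to a conductor-like polarizable continuum model of toluene at B3LYP-D3(BJ)/def2-SVP, in electronic energy, raises the barrier, counted from the separated molecules, by 2.0 kcal/mol. Its second model completes the set: going from the gas phase to the SMD (solvation model based on density) continuum model of toluene at B3LYP-D3(BJ)/def2-SVP, in electronic energy, raises the barrier, counted from the separated molecules, by 1.7 kcal/mol.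

Where does the step lead? One figure is a -57.4 kcal/mol reaction energy in electronic energy between the minima at the two ends of the path at B3LYP-D3(BJ)/def2-SVP in the gas phase. A second is a -57.0 kcal/mol reaction energy in electronic energy between the minima at the two ends of the path at ωB97M-V/def2-TZVP//B3LYP-D3(BJ)/def2-SVP in the gas phase. A third is a -58.1 kcal/mol reaction energy in electronic energy between the separate, relaxed molecules of the two sides at ωB97M-V/def2-TZVP//B3LYP-D3(BJ)/def2-SVP in the gas phase. The blind forecast of -46.0 kcal/mol for the reaction energy in electronic energy between the separate, relaxed molecules of the two sides at ωB97M-V/def2-TZVP//B3LYP-D3(BJ)/def2-SVP in the gas phase was 12.1 kcal/mol too high.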